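What the forecaster could see: the structures, the bonds that change, the level, the medium and what was being asked. What it could not see: any number from the calculation. So I start where it started, with the drawing.

`C[SiH:8](C)[CH2:7][C:5](C(F)F)=[O:3]>>C[SiH:8](C)[O:3][C:5](C(F)F)=[CH2:7]`

As drawn, from left to right, this step is a 1,3-shift of a silyl group from carbon to oxygen.

Reading the reactant: Si8 carries two methyl groups and a hydrogen, and it sits on C7. C7 is joined to C5, and C5 bears the carbonyl oxygen O3 and the difluoromethyl group. Nothing leaves the molecule. Si8-C7 breaks and Si8-O3 forms. In the drawn product C7-C5 rises to a double bond and C5-O3 drops to a single bond.

Now the forecast, from the structures alone. The forecaster pictured Si8 passing across a cyclic loop of C7, C5 and O3. At the transition state Si8 would be bound to carbon and oxygen at once, with its coordination expanded. The forecaster thought silicon would tolerate that expansion reasonably well. It reasoned that the difluoromethyl group on C5 would make O3 a somewhat poorer donor toward silicon and raise the barrier a little; it also thought the same group would stabilize negative character on the enolate-like fragment and partly compensate. The forecaster expected a thermal but not facile rearrangement through that cyclic geometry. It argued that a silicon-oxygen bond would be considerably stronger than a silicon-carbon bond. The forecaster reasoned that the step would therefore run downhill, and it concluded that the transition state should sit near the middle. It expected the carbon-silicon bond to be stretched considerably. Both changing bonds should stand between bonded and nonbonded at that point, which would give a central position.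

Now the calculation. The search ends on a saddle point with a single imaginary frequency of 451i cm-1, and the path has a single stage. In that motion, Si8-O3 makes up 36% of the stretching of the two forming and breaking bonds in the imaginary mode, and Si8-C7 makes up 64% of the stretching of the two forming and breaking bonds in the imaginary mode.

Energies next. What follows is electronic energy at ωB97M-V/def2-TZVP on geometries from B3LYP-D3(BJ)/def2-SVP in the gas phase wherever nothing else is named, with each barrier counted from the reactant at its lowest located minimum. Across the whole step the calculation has a reaction energy in electronic energy between the separate, relaxed molecules of the two sides at ωB97M-V/def2-TZVP//B3LYP-D3(BJ)/def2-SVP in the gas phase that comes to -11.0 kcal/mol. How high is the climb on the way there? The computed step carries a barrier of 33.3 kcal/mol in electronic energy above the reactant at its lowest located minimum at ωB97M-V/def2-TZVP//B3LYP-D3(BJ)/def2-SVP in the gas phase. The blind forecast of 32.0 kcal/mol for the barrier in electronic energy above the reactant at its lowest located minimum at ωB97M-V/def2-TZVP//B3LYP-D3(BJ)/def2-SVP in the gas phase came out 1.3 kcal/mol too low, which counts as a hit.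

Then the geometry, carbon side to begin with. The reactant structure has an Si8-C7 distance of 1.92 Å at the reactant end of the path. The same bond comes to an Si8-C7 distance of 2.30 Å at the transition state. The forecast of 2.30 Å for Si8-C7 came out exactly right, which counts as a hit.

On the oxygen side, the optimised structure has an Si8-O3 distance of 2.02 Å. The forecast of 1.95 Å for Si8-O3 came out 0.07 Å too short, which counts as a hit. That contact then ends with an Si8-O3 distance of 1.70 Å at the product end of the path.

Electron distribution comes next. The bond orders are of Wiberg's kind, in the IAO basis and the charges are IAO charges, at B3LYP-D3(BJ)/def2-SVP. The three atoms around the moving silicon begin with Si8 with a charge of 0.98 e at the reactant end of the path, C7 with a charge of -0.57 e and O3 with a charge of -0.40 e. The same atoms then carry Si8 with a charge of 1.07 e at the transition state, C7 with a charge of -0.51 e and O3 with a charge of -0.50 e.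

How far have the bonds come? The two bonds to silicon stand at Si8-O3 with a bond order of 0.38 and Si8-C7 with a bond order of 0.35. Inside the carbon-carbon-oxygen stretch the calculation has C7-C5 with a bond order of 1.41 and C5-O3 with a bond order of 1.38. Measured between the two ends of the path, Si8-O3 has covered 49% of the way to its product bond order, and Si8-C7 has covered 58% of the way to its product bond order. On average the two forming and breaking bonds stand at 53% of their change in bond order, with a synchronicity of 0.92 at the transition state. As to the look of the transition state, the blind forecast that the transition state would be central holds: this is a central transition state.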